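Which bonds have to be made and broken in `Cc1ccc([N+:1](=[CH2:4])[CH-:10]/[CH:8]=[CH:7]\[CH3:2])cc1>>Cc1ccc([N:1]([CH3:4])/[CH:10]=[CH:8]\[CH:7]=[CH2:2])cc1`? The bond H2-C4 forms and the bond H2-C2 breaks.

The step drawn here, read from left to right, is a [1,6] shift of hydrogen from a methyl group, cis to the dipole on the far carbon of the vinyl group, to the methylene end of a vinyl azomethine ylide, giving an N-methyl-1-aminodiene.

What sits at the reacting atoms of the reactant, `Cc1ccc([N+:1](=[CH2:4])[CH-:10]/[CH:8]=[CH:7]\[CH3:2])cc1`? N1 bears the formal positive charge, a para-methylphenyl ring, a double bond to the methylene carbon C4 and a single bond to C10. C10 bears one hydrogen and the formal negative charge, and it is joined to C8. C8 is double-bonded to C7, and C7 carries the methyl carbon C2, which holds H2 and two further hydrogens.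

Which bonds between the heavier atoms are drawn differently across the step? C7-C8 drops to a single bond, and N1-C4 drops to a single bond. C8-C10 rises to a double bond, and C2-C7 rises to a double bond.

What is new in the product, `[CH2:2]=[CH:7]/[CH:8]=[CH:10]\[N:1]([CH3:4])c1ccc(C)cc1`? C4 now bears the former H2 as a methyl carbon on a neutral N1, C10 is neutral, and C2 is the methylene end of a diene that runs from C10 to C2.

Measured from the reactant at its lowest located minimum, the two barriers share one level, B3LYP-D3(BJ)/def2-SVP in the gas phase, which also gave geometries and harmonic frequencies; in this class one molecule passes through the saddle point. Zero-point energy is what a molecule's vibrations keep at absolute zero; a barrier takes in its change from starting point to saddle point. The correction of -1.4 kcal/mol carries this step's electronic barrier, 5.3 kcal/mol, to the barrier with zero-point energy, 3.9 kcal/mol. Among 127 steps of this class the correction runs from -2.1 kcal/mol to -1.2 kcal/mol in four cases of five, with -1.6 kcal/mol as its median; the step told here lies inside that range. A margin of 0.5 kcal/mol around the electronic barrier less 1.6 kcal/mol took in at least four in five of these steps: keep it for a further step. Tried on this step: 5.3 kcal/mol with 1.6 kcal/mol taken off comes to 3.7 kcal/mol; the calculation gives 3.9 kcal/mol: 0.2 kcal/mol off, inside the margin.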